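`CO[c:5]1[cH:8][cH:9]o[cH:1]1.C[N:2]=[O:7]>>CO[C:5]1=[CH:8][C@H:9]2O[C@@H:1]1[O:7][N:2]2C`

`N#C[c:5]1[cH:8][cH:9]o[cH:1]1.C[N:2]=[O:7]>>C[N:2]1[C@@H:9]2O[C@@H:1]([C:5](C#N)=[CH:8]2)[O:7]1`

Taken from left to right as drawn, the one reaction is a hetero-Diels-Alder reaction of a diene with a heterodienophile and so is the other.

One group is changed between the two structures: the ring carbon C5 carries a methoxy group in the methoxy member and a cyano group in the cyano member. On the left-hand side of each reaction stand two molecules: a five-membered ring of four carbons and one oxygen with that group on C5, and nitrosomethane, in which a methyl group sits on N2 and N2 is doubly bonded to O7. On the right-hand side stands one bicyclic molecule. It has two bonds that the left-hand side lacks: C9-N2 and C1-O7 are new bonds, and they join the two molecules through a new six-membered ring of C1, C5, C8, C9, N2 and O7. The double bonds drawn on the left-hand side are gone: C5-C1 drops to a single bond, C9-C8 drops to a single bond, and N2-O7 drops to a single bond. C8-C5 rises to a double bond. In both members the changed group stands on C5 on each side. C5 is itself an atom whose bonds change, and it is bonded to C1, which carries the new bond to O7. C9, the other atom with a new bond to the second molecule, is two bonds from C5 by way of C8.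

Reaction energies are ranked with their signs, the more negative being the lower, and not ranked at 1.0 kcal/mol or less apart; structures are not part of the comparison: reactants and products are those of B3LYP-D3(BJ)/def2-SVP, and so are the harmonic frequencies; the reaction energies compared come from the single level B3LYP-D3(BJ)/def2-SVP, for the gas phase; either member's reaction energy is a difference between the separate, relaxed molecules of the two sides: right-hand side less left-hand side; free energy is meant at 298.15 K, with each molecule as an ideal gas at 1 atm; two molecules end as one in both reactions: translation and rotation are given up for vibration, a loss of entropy that the free energy counts and the electronic energy does not.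

The methoxy member has a reaction energy of -9.2 kcal/mol in electronic energy, the cyano member one of -3.1 kcal/mol, so that the methoxy member lies 6.1 kcal/mol lower.

In free energy the reaction energy of the methoxy member is 8.5 kcal/mol and that of the cyano member 14.3 kcal/mol, so that the methoxy member lies 5.8 kcal/mol lower.

Subtracting the methoxy member's reaction energy from the cyano member's gives the energy of a formal exchange: the cyano member's reaction forwards, the methoxy member's backwards.

The step from electronic energy to free energy changes the reaction energy of the methoxy member by +17.7 kcal/mol and that of the cyano member by +17.4 kcal/mol; the difference was +6.1 kcal/mol and becomes +5.8 kcal/mol: a change of 0.3 kcal/mol.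

For this class the count runs over 479 pairs, which draw on 470 reactions: the median sizes are 18.9 kcal/mol for the shift of a reaction energy and 0.3 kcal/mol for the change of a difference; in eight pairs out of ten the change stays at 0.7 kcal/mol or less; 337 pairs can be ranked in electronic energy, and in free energy the ranking is unchanged in 317, reversed in none and lost, as too close, in 20; this pair is part of that count.

Looking ahead to the next pair of this class, take the difference in free energy to be its value in electronic energy: within 0.7 kcal/mol of that value eight times out of ten; in 317 of the 337 ranked pairs the lower member stays the same; single reaction energies are shifted at least twice as much, 18.9 kcal/mol against 0.3 kcal/mol in the median; whether the harmonic treatment is right in itself, these counts do not say.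

This pair: a change of 0.3 kcal/mol in the difference, within the 0.7 kcal/mol that covers eight pairs in ten; and the methoxy member keeps the lower reaction energy from electronic energy to free energy.

How often such an estimate holds was counted on some computed cases of the class; for further cases it may hold less often.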